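The forecaster could see the two drawn structures, the bonds that change, the method and the medium; no energy, no length and no bond order of the path was available to it. The reactant is `C[C:2](=O)[NH:6]/[C:3](O)=[CH:9]\O`, an open chain in which the nitrogen N6 carries the acetyl carbon C2 on one side and the alkene carbon C3 on the other. The product is `C[C:2](=O)[C@@:3]1(O)[NH:6][C@H:9]1O`, a three-membered ring made of C3, C9 and N6, with the acetyl group now standing on C3. With labels the step reads `C[C:2](=O)[NH:6]/[C:3](O)=[CH:9]\O>>C[C:2](=O)[C@:3]1(O)[C@H:9](O)[NH:6]1`. Read off these drawings, C3-C2 forms, N6-C9 forms and N6-C2 breaks, and the reacting atoms C2, C3, C9 and N6 make up a ring of four atoms at the saddle point.

The forecaster reasoned that the reactant would give up its amide stabilisation and the conjugation of the nitrogen lone pair with the double bond on the way to the product. It reasoned that the hydroxyl groups on C3 and C9 could not make up for this loss. The forecaster concluded that the step should cost a great deal of energy and should end above its starting point. From that the forecaster inferred that the transition state should look like the product. It expected C3-C2 to be on its way to a bond yet still long, and it expected N6-C2 to be stretched but still connected.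

Geometry comes before energy. For the new carbon-carbon contact the optimised saddle point has a C3-C2 distance of 1.57 Å at the transition state, which may be set beside a C3-C2 distance of 1.51 Å at the product end of the path. The blind forecast of 2.05 Å for C3-C2 at the transition state is 0.48 Å longer than the calculated value. The amide bond starts from an N6-C2 distance of 1.39 Å at the reactant end of the path, and the saddle point shows an N6-C2 distance of 1.52 Å at the transition state. On this second length, the forecast of 1.80 Å for N6-C2 is 0.28 Å longer than the calculated value. The ring-closing contact appears as an N6-C9 distance of 2.13 Å.

How far each bond has come is a matter of bond orders, and here by bond order is meant the Wiberg bond order in the IAO basis, by charge the IAO charge, at B3LYP-D3(BJ)/def2-SVP. In these terms C3-C2 has made 79% of its change in bond order at the transition state, while N6-C9 has made 30% of its change in bond order. For the amide bond, N6-C2 has made 29% of its change in bond order. On average the three forming and breaking bonds stand at 46% of their change in bond order. Regarding the place of the saddle point on the path, the blind forecast that the transition state would be late does not hold: the transition state is central.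

There remains the height of the saddle point. As to convention, barriers are counted from the minimum at the reactant end of the path; unless something else is named they are given in electronic energy, in the gas phase, at ωB97M-V/def2-TZVP//B3LYP-D3(BJ)/def2-SVP. The end point of the path lies at a reaction energy in electronic energy between the minima at the two ends of the path at ωB97M-V/def2-TZVP//B3LYP-D3(BJ)/def2-SVP in the gas phase that comes to 16.1 kcal/mol. For the climb itself the calculation gives a barrier in electronic energy above the minimum at the reactant end of the path at ωB97M-V/def2-TZVP//B3LYP-D3(BJ)/def2-SVP in the gas phase that comes to 77.5 kcal/mol. The blind forecast of 66.0 kcal/mol for the barrier in electronic energy above the minimum at the reactant end of the path at ωB97M-V/def2-TZVP//B3LYP-D3(BJ)/def2-SVP in the gas phase lies 11.5 kcal/mol under the calculated value.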